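`[CH:5]#[N+:7][O-:8].c1coc([C:6]#[N:4])n1`

What does one bromine on C5 do to the barrier of this ring closure? If I am making this ring, the group I can change is where I look, and the hydrogen member is drawn like this: `[CH:5]#[N+:7][O-:8].c1coc([C:6]#[N:4])n1>>c1coc(-[c:6]2[o:8][n:7][cH:5][n:4]2)n1`. In the dipole `[CH:5]#[N+:7][O-:8]`, N7 stands between C5 and O8, with the plus charge on N7 and the minus charge on O8. The partner `c1coc([C:6]#[N:4])n1` carries its cyano group on the ring carbon that lies between the ring oxygen and the ring nitrogen. Two bonds form: C5-N4 joins the carbon end of the dipole to the cyano nitrogen, and O8-C6 joins its oxygen to the cyano carbon. The bromo member starts from `Br[C:5]#[N+:7][O-:8]` with that very partner and ends at `Brc1noc(-c2ncco2)n1`.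

The group that varies stands directly on C5, one of the atoms that forms a new bond. O8 is the other reacting end of the dipole, with N7 between it and C5. That leaves three things to ask. Does the barrier move, and in which direction? What happens to the new bond at the substituted carbon? What happens at the oxygen end?

For the energies, the level is ωB97M-V/def2-TZVP//B3LYP-D3(BJ)/def2-SVP in the gas phase and the energies are given in electronic energy, unless something else is named; a barrier is counted from the separated molecules. Between the two dipoles, from the hydrogen member to the bromo member the barrier in electronic energy above the separated molecules at ωB97M-V/def2-TZVP//B3LYP-D3(BJ)/def2-SVP in the gas phase goes down by 3.4 kcal/mol, from 15.9 kcal/mol to 12.5 kcal/mol.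

Now the two transition states, each with the reacting atoms in a ring of five. For what comes next, by bond order is meant the Wiberg bond order in the IAO basis, by charge the IAO charge, at B3LYP-D3(BJ)/def2-SVP. As for position along the path, the transition state is early in both members. The substituted carbon comes up for inspection next, and at its new bond C5-N4 at the transition state of the hydrogen member, 1.99 Å, is shorter than that bond at the transition state of the bromo member, 2.06 Å. Then the oxygen end of the dipole: O8-C6 at the transition state of the bromo member, 2.24 Å, is shorter than that bond at the transition state of the hydrogen member, 2.30 Å. On the four atoms that take part in the two new bonds, the two members are about the same in the charge on C5, the charge on O8, the charge on N4 and the charge on C6, all at the transition state.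

Both products carry a new ring of five atoms, holding O8, N7, C5, N4 and C6, joined to the ring of the partner. For the end of the step, the reaction energy in electronic energy between the separate, relaxed molecules of the two sides at ωB97M-V/def2-TZVP//B3LYP-D3(BJ)/def2-SVP in the gas phase for the bromo member, -67.0 kcal/mol, is lower than that for the hydrogen member, -61.1 kcal/mol. A second reading of the two barriers stands beside the first: the barrier in electronic energy above the separated molecules at B3LYP-D3(BJ)/def2-SVP in the gas phase for the hydrogen member, 12.6 kcal/mol, is higher than that for the bromo member, 9.4 kcal/mol.

Does the C5-N4 distance at the transition state go along with the barrier here?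

In this pair the lower barrier in electronic energy above the separated molecules at ωB97M-V/def2-TZVP//B3LYP-D3(BJ)/def2-SVP in the gas phase goes with the longer C5-N4 distance at the transition state.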